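Start with the reaction as drawn, and with the groups that sit on and next to the reacting atoms: `C[N+:5](=[CH2:3])[CH-:8]/[CH:9]=[C:4](/c1c(F)c(F)c(F)c(F)c1F)[CH3:6]>>C[N:5]([CH3:3])/[CH:8]=[CH:9]\[C:4](c1c(F)c(F)c(F)c(F)c1F)=[CH2:6]`. On the left, C3 is a methylene end, joined by a double bond to N5, and N5 bears the formal positive charge and a methyl group. N5 is also bonded to C8, which bears the formal negative charge and one hydrogen. C8 is bonded to C9, which has one hydrogen of its own and a double bond to C4. C4 bears two groups: a phenyl ring with five fluorine atoms, and the methyl group of C6, which holds H6. Now read the right-hand side the same way. There C3 is a methyl carbon on N5, N5 is neutral, C8 and C9 share a double bond, and C6 is a methylene end on C4. Count the atoms along the chain from C6 through C4, C9, C8 and N5 to C3: there are six.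

As drawn, from left to right, this step is a [1,6] shift of hydrogen from a methyl group, cis to the dipole on the far carbon of the vinyl group, to the methylene end of a vinyl azomethine ylide, giving an N-methyl-1-aminodiene.

H6 moves from C6 to C3, which means that H6-C3 forms and H6-C6 breaks. Compare the two sides again: C6-C4 rises to a double bond, C4-C9 drops to a single bond, C9-C8 rises to a double bond and N5-C3 drops to a single bond.

Before we walk the path, two conventions. The setting, unless another is named: electronic energy, B3LYP-D3(BJ)/def2-SVP, the gas phase, with a barrier measured from the minimum at the reactant end of the path. By bond order is meant the Wiberg bond order in the IAO basis. Along the path the bonds change in one stage.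

Now follow the path, and watch H6 with its two neighbours, C3 and C6. The point at 26% of the stretch of the path in which the bonds change has an electronic energy at B3LYP-D3(BJ)/def2-SVP in the gas phase of 2.6 kcal/mol above the minimum at the reactant end of the path, with 1.69 Å for H6-C3 (bond order 0.19), 1.17 Å for H6-C6 (0.74).

Where does the transition state lie? 41% of the stretch of the path in which the bonds change lies before the transition state. How do you grade that place, early or late? Early or late is judged here by the bond orders: on average the two forming and breaking bonds have come 36% of their way at the transition state (early under 40%, late over 60%), which makes it early; the place on the way, in per cent of the stretch, is a second measure.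

How high is the top? The climb comes out as a barrier of 3.6 kcal/mol at B3LYP-D3(BJ)/def2-SVP in the gas phase, in electronic energy, above the minimum at the reactant end of the path, and beside it stands a barrier of 5.7 kcal/mol at ωB97M-V/def2-TZVP//B3LYP-D3(BJ)/def2-SVP in the gas phase, in electronic energy, above the minimum at the reactant end of the path.

Now turn to H6-C3 and H6-C6 on the other side of the top. The point at 75% of the stretch of the path in which the bonds change has an electronic energy at B3LYP-D3(BJ)/def2-SVP in the gas phase of 9.5 kcal/mol below the minimum at the reactant end of the path, with 1.12 Å for H6-C3 (bond order 0.83), 1.75 Å for H6-C6 (0.11).

From the point at 75% of that stretch the energy has 10.1 kcal/mol yet to fall to the minimum at the product end of the path. The calculation gives a reaction energy of -19.6 kcal/mol at B3LYP-D3(BJ)/def2-SVP in the gas phase, in electronic energy, between the minima at the two ends of the path.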